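Faced with `COc1cc[c:6]([N:7]=[N+:8]=[N-:3])[n:2]c1>>COc1cc[c:6]2[n:7][n:8][n:3][n:2]2c1`, the forecaster thought of the lone pair on the ring nitrogen N2 reaching out to the terminal azide nitrogen N3. The step drawn here, read from left to right, is an azide-tetrazole ring closure. The drawing shows a six-membered ring that carries a methoxy group and an azide chain. In the product that ring is fused to a new five-membered ring. The chain runs from C6 through N7 and N8 to N3, and C6 is bonded to N2. The new bond N2-N3 closes that ring.

The forecaster reasoned that the main cost should lie in bending the azide chain away from its open shape, and that the gain should be the new sigma bond. The forecaster mistakenly argued that the methoxy group should push electron density onto N2, though the group is meta to N2 and cannot donate to it by resonance. It expected that supposed push to make N2 a better nucleophile toward N3 and to lower the barrier. With no strongly withdrawing group on the ring, the closure was expected to run at or slightly above room temperature. The forecaster inferred its figure for the free energy barrier from that judgement.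

The forecaster expected the new bond to be still long and only partly formed at the saddle point. It reasoned that the bending of the chain should be reasonably advanced there. The forecaster compared its chosen distance with the span between the open azide and the closed ring. It concluded that the transition state should be central.

The computed path can now be taken item by item. What follows is free energy (low modes after Grimme, 1 M) at ωB97M-V/def2-TZVP on geometries from B3LYP-D3(BJ)/def2-SVP in the gas phase wherever nothing else is named, with each barrier counted from the minimum at the reactant end of the path. For this ring closure the calculation arrives at a barrier in free energy (low modes after Grimme, 1 M) above the minimum at the reactant end of the path at ωB97M-V/def2-TZVP//B3LYP-D3(BJ)/def2-SVP in the gas phase that comes to 20.3 kcal/mol. The blind forecast of 21.0 kcal/mol for the barrier in free energy (low modes after Grimme, 1 M) above the minimum at the reactant end of the path at ωB97M-V/def2-TZVP//B3LYP-D3(BJ)/def2-SVP in the gas phase came out 0.7 kcal/mol too high, which counts as a hit. The two ends of the step are separated by a reaction energy in free energy (low modes after Grimme, 1 M) between the minima at the two ends of the path at ωB97M-V/def2-TZVP//B3LYP-D3(BJ)/def2-SVP in the gas phase that comes to -3.3 kcal/mol, and the path has a single stage.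

The next question is the geometry of the new bond. The optimised structures have N2-N3 measuring 1.35 Å at the product end of the path and N2-N3 measuring 1.98 Å at the transition state. The forecast of 1.95 Å for N2-N3 came out 0.03 Å too short, which counts as a hit.

The electronic description comes next. Bond orders are Wiberg bond orders in the IAO basis and charges are IAO charges, at B3LYP-D3(BJ)/def2-SVP. The ring nitrogen has N2 with a charge of -0.30 e at the reactant end of the path and N2 with a charge of -0.17 e at the transition state. The azide terminus has N3 with a charge of -0.14 e at the reactant end of the path and N3 with a charge of -0.08 e at the transition state. The computed saddle structure has N2-N3 with a bond order of 0.45, C6-N7 with a bond order of 1.16 and N8-N3 with a bond order of 2.07. N2-N3 has made 37% of its change in bond order. As for where the saddle point stands on the path, the blind forecast that the transition state would be central does not hold: the saddle point is early.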